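In `C[O:5]/[C:2](C)=N\[C:4](N)=[CH:3]/C>>C[O:5][CH:3](C)[C:4]1(N)N=[C:2]1C`, C2 carries a methoxy group through O5 and a methyl group, C4 carries an amino group, and C3 carries a methyl group and a hydrogen. In this step, as in every member of its class, a carbon-carbon bond forms, a carbon-oxygen bond forms, a carbon-oxygen bond breaks and a carbon-carbon double bond becomes a single bond; the members are steps that start from one molecule, all from a public data set and recomputed here. The class takes in which changing bonds share an atom and leaves out all else in a structure; in size the members go up to 10 non-hydrogen atoms. The reactant is an open-chain molecule whose backbone runs from C3 through C4 and a nitrogen to C2, with a carbon-carbon double bond between C3 and C4, a single bond from C4 to the nitrogen, and a carbon-nitrogen double bond from the nitrogen to C2. C2 and C4 both stand on that nitrogen and share no bond. In the step, the C2-C4 bond forms. The C2-O5 bond breaks and the C3-O5 bond forms. C4-C3 drops to a single bond. At the saddle point the reacting atoms C2, C3, C4 and O5 form a ring of four atoms. The product contains a three-membered ring of C2, C4 and the nitrogen. In it, C2 bears its methyl group and a double bond to the nitrogen, and C4 bears the amino group and C3, which stands outside the ring with the methoxy group, a methyl group and a hydrogen. In this class one molecule passes through the saddle point; level, geometries and harmonic frequencies: B3LYP-D3(BJ)/def2-SVP, gas phase; both barriers count from the minimum at the reactant end of the path. To the electronic barrier is added the change in zero-point energy, the energy that a molecule's vibrations keep even at absolute zero. This step's barrier: 95.2 kcal/mol in electronic energy, 92.1 kcal/mol with zero-point energy; the correction is -3.1 kcal/mol. The class is counted over 120 steps: their median correction is -2.5 kcal/mol, and four in five of them fall between -3.4 kcal/mol and -1.7 kcal/mol; the step told here lies inside that range. The rule to carry over: electronic barrier less 2.5 kcal/mol gives the barrier with zero-point energy, within 0.9 kcal/mol for at least four in five counted steps. Checked on this step itself: 92.7 kcal/mol from the rule, 92.1 kcal/mol from the calculation, a distance of 0.6 kcal/mol, inside the margin.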